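Start with the azide, `Clc1cccc([N:3]=[N+:9]=[N-:1])c1`. Its chain of three nitrogens ends at N3 on one side and at N1 on the other. N3 carries the chlorophenyl ring, with the chlorine meta to N3. N9, the middle atom, is drawn with a formal positive charge, and N1 with a formal negative charge and no substituent. The alkene, `CN(C)[CH:4]=[CH2:5]`, has a dimethylamino group on C4, and C5, next to it, is a methylene end.

The step as drawn is `Clc1cccc([N:3]=[N+:9]=[N-:1])c1.CN(C)[CH:4]=[CH2:5]>>CN(C)[C@H:4]1[N:3](c2cccc(Cl)c2)[N:9]=[N:1][CH2:5]1`. As drawn, from left to right, this step is a 1,3-dipolar cycloaddition of an azide to an alkene. N3-C4 forms and N1-C5 forms, so the two molecules are joined at both ends of the azide chain. C4-C5 drops to a single bond. N3-N9 drops to a single bond. The product, `CN(C)[C@H:4]1[N:3](c2cccc(Cl)c2)[N:9]=[N:1][CH2:5]1`, holds a five-membered ring. In it C4 carries the dimethylamino group and one hydrogen, C5 stands between C4 and N1, and N9 stands between N3 and N1. Two matters stay open in the drawing: where the transition state lies on the path, and whether the two new bonds change together or one after the other.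

To follow the path, two conventions come in. Unless the sentence names something else, read every energy as electronic energy at B3LYP-D3(BJ)/def2-SVP in the gas phase and every barrier as measured from the complex of the two partners. Bond orders are Wiberg bond orders in the IAO basis.

Where does the transition state lie? 30% of the stretch of the path in which the bonds change lies before the transition state. The atoms to look at are N1 and C5, then N3 and C4. 30% of the way along the stretch of the path in which the bonds change, the electronic energy at B3LYP-D3(BJ)/def2-SVP in the gas phase lies 15.5 kcal/mol above the complex of the two partners; N3-C4 measures 2.50 Å (bond order 0.15), N1-C5 measures 1.95 Å (0.49).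

How high does the transition state stand over the complex? The climb in the calculation comes out as a 15.5 kcal/mol barrier above the complex of the two partners, in electronic energy at B3LYP-D3(BJ)/def2-SVP in the gas phase. Right beside it stands a 19.6 kcal/mol barrier above the complex of the two partners, in electronic energy at ωB97M-V/def2-TZVP//B3LYP-D3(BJ)/def2-SVP in the gas phase.

How far have the two forming bonds come at the transition state? At the transition state the two forming bonds stand, on average, at 32% of their change in bond order; under 40% counts as early and over 60% as late, so it is early; the per cent of the stretch measures something else, the place on the way.

Do N3-C4 and N1-C5 change together, or one after the other? Along the path N3-C4 lags behind N1-C5. N1-C5 reaches half of its change at 31% of the stretch of the path in which the bonds change, and N3-C4 reaches half of its change at 70% of that stretch. Along the path the bonds change in one stage.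

N3-C4 is the bond to look at now, with N1-C5 beside it. 97% of the way along the stretch of the path in which the bonds change, the electronic energy at B3LYP-D3(BJ)/def2-SVP in the gas phase lies 5.7 kcal/mol below the complex of the two partners; N3-C4 measures 1.64 Å (bond order 0.79), N1-C5 measures 1.48 Å (0.99). The path goes on beyond the point at 97% of that stretch: the energy there is still 9.7 kcal/mol above the minimum at the product end of the path. The calculation finds a reaction energy of -15.4 kcal/mol between the minima at the two ends of the path, in electronic energy at B3LYP-D3(BJ)/def2-SVP in the gas phase.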